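`[N-:3]=[N+:1]=[O:5].COC(=O)c1ccc([C:2]#[C:9]C)cc1`

Notes on the nitrous oxide and alkyne step. Two bonds have to be made, O5-C9 and N3-C2, and no bond is drawn as breaking. The reaction as drawn: `[N-:3]=[N+:1]=[O:5].COC(=O)c1ccc([C:2]#[C:9]C)cc1>>COC(=O)c1ccc(-[c:2]2[n:3][n:1][o:5][c:9]2C)cc1`.

The step drawn here, read from left to right, is a 1,3-dipolar cycloaddition of nitrous oxide to an alkyne.

Now the partners, one at a time. In `[N-:3]=[N+:1]=[O:5]` there is a chain of three atoms, N3, N1 and O5, with N1 in the middle carrying the formal plus charge and N3 at one end carrying the formal minus charge. O5 is the other end of that chain, doubly bonded to N1 as drawn. In `C[C:9]#[C:2]c1ccc(C(=O)OC)cc1` the triple bond runs between C2 and C9. The two alkyne carbons differ: C2 is joined to a six-membered benzene ring, which has the ester group para to the alkyne, and C9 carries a methyl group.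

Both ends of the chain have to reach the alkyne: N3 goes onto C2, O5 goes onto C9, so a ring closes. Counting round the ring in `COC(=O)c1ccc(-[c:2]2[n:3][n:1][o:5][c:9]2C)cc1` gives C2, N3, N1, O5 and C9, five atoms, with the aryl group on C2 and the methyl group on C9. O5-N1, N1-N3 and C9-C2 are links present on both sides of the arrow, each drawn with a different bond in the ring than in the starting materials.

Time to fix the conventions for the path. For everything below, unless the sentence names something else, read every energy as electronic energy at B3LYP-D3(BJ)/def2-SVP in the gas phase and every barrier as measured from the complex of the two partners. Likewise, by bond order is meant the Wiberg bond order in the IAO basis. Along the path the bonds change in one stage.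

How far apart are O5 and C9, and N3 and C2, close to the start of the stretch? At 3% of the stretch of the path in which the bonds change, the electronic energy at B3LYP-D3(BJ)/def2-SVP in the gas phase is 21.2 kcal/mol above the complex of the two partners, with O5-C9 at 2.42 Å (bond order 0.07), N3-C2 at 2.39 Å (0.08).

How high is the transition state? The calculation gives a 29.2 kcal/mol barrier in electronic energy above the complex of the two partners at B3LYP-D3(BJ)/def2-SVP in the gas phase. Beside it stands a 33.1 kcal/mol barrier in electronic energy above the complex of the two partners at ωB97M-V/def2-TZVP//B3LYP-D3(BJ)/def2-SVP in the gas phase.

Where does the transition state lie? 32% of the stretch of the path in which the bonds change lies before the transition state.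

And how far have the bonds come there? Judged by how far the bond changes have come at the transition state, 26% on average (under 40% early, over 60% late), the transition state is early; the per cent of the stretch says where it lies on the way, which is another measure.

Now O5-C9 and N3-C2 once again. At 51% of the stretch of the path in which the bonds change, the electronic energy at B3LYP-D3(BJ)/def2-SVP in the gas phase is 23.1 kcal/mol above the complex of the two partners, with O5-C9 at 1.96 Å (bond order 0.49), N3-C2 at 1.85 Å (0.64). The path goes on beyond the point at 51% of that stretch: the energy there is still 62.9 kcal/mol above the minimum at the product end of the path. The step as a whole comes to a -39.8 kcal/mol reaction energy in electronic energy between the minima at the two ends of the path at B3LYP-D3(BJ)/def2-SVP in the gas phase.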